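When `ClC#[N+][N-]c1ccccc1` meets `C#CCC`, which way round does the new ring close?

Both ways begin from the same two molecules, and it helps to read them with their labels on. In `Cl[C:1]#[N+:4][N-:2]c1ccccc1` the chlorine is bonded to C1, C1 is joined to N4, N4 is joined to N2, and N2 carries the phenyl ring. In `CC[C:3]#[CH:6]` the ethyl group is bonded to C3, and C6 carries the hydrogen at the end of the triple bond C3-C6. The chain C1, N4, N2 has two ends, C1 and N2, and the alkyne offers two carbons, C3 and C6. Each end of the chain takes one alkyne carbon, and a ring of five atoms closes. There are two ways of pairing them, and these are our two paths.

One way is `Cl[C:1]#[N+:4][N-:2]c1ccccc1.CC[C:3]#[CH:6]>>CC[c:3]1[n:2](-c2ccccc2)[n:4][c:1](Cl)[cH:6]1`. Here C1-C6 and N2-C3 form. The carbon with the ethyl group is now bonded to the nitrogen with the phenyl ring, and the product is `CCc1cc(Cl)nn1-c1ccccc1`. This is the substituted carbon at nitrogen path.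

The other way is `Cl[C:1]#[N+:4][N-:2]c1ccccc1.CC[C:3]#[CH:6]>>CC[c:3]1[c:1](Cl)[n:4][n:2](-c2ccccc2)[cH:6]1`. Here C1-C3 and N2-C6 form. The carbon with the ethyl group is now bonded to the carbon with the chlorine, and the product is `CCc1cn(-c2ccccc2)nc1Cl`. This is the substituted carbon at carbon path.

The atoms are the same in both, and the pairing is what differs. That leaves three questions open. How far have the new bonds come at each transition state? How high is each barrier? And what, at the transition states, tells the two paths apart?

Take the new bonds, and the charges on the atoms that meet. For these, the charges are IAO charges and the bond orders are of Wiberg's kind, in the IAO basis, at B3LYP-D3(BJ)/def2-SVP. Follow the pairing of C1 with C6 and N2 with C3 up to the saddle point. C1-C6 stands at 15% of its change in bond order at the transition state of the substituted carbon at nitrogen path, and N2-C3 stands at 10% of its change in bond order. The calculation has there N2 with a charge of -0.18 e, C6 with a charge of -0.24 e and C3 with a charge of -0.01 e.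

Now the other pairing. C1-C3 stands at 15% of its change in bond order at the transition state of the substituted carbon at carbon path, and N2-C6 stands at 12% of its change in bond order. Its atoms carry N2 with a charge of -0.16 e, C6 with a charge of -0.22 e and C3 with a charge of -0.03 e. Read C6 and C3 by label in each list: each atom has a different partner on each path.

Now the barriers, as both paths share their starting structures. The level is ωB97M-V/def2-TZVP//B3LYP-D3(BJ)/def2-SVP in the gas phase, the energies are given in electronic energy and a barrier is counted from the separated molecules, unless something else is named. Set side by side in the calculation, going from the substituted carbon at nitrogen path to the substituted carbon at carbon path raises the barrier in electronic energy above the separated molecules at ωB97M-V/def2-TZVP//B3LYP-D3(BJ)/def2-SVP in the gas phase by 1.1 kcal/mol, from 4.8 kcal/mol to 5.9 kcal/mol. With these two barriers in hand, the substituted carbon at nitrogen path is favoured over the substituted carbon at carbon path, of the paths computed.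

What then differs at the two saddle points? Begin with the carbon that carries the chlorine: the charge on C1 at the transition state of the substituted carbon at nitrogen path, -0.05 e, and that at the transition state of the substituted carbon at carbon path, -0.06 e, are about the same. How do the two new bonds of the second pairing stand against each other? In the optimised structure, at the transition state of the substituted carbon at carbon path, C1-C3 and N2-C6 are about equally far along. And where on the way from reactants to products do the saddle points lie? Here the transition state is early in both paths.

What about the products? Each holds the same chlorine, ethyl group and phenyl ring on a ring of five atoms, and they differ in where these groups stand. The reaction energy in electronic energy between the separate, relaxed molecules of the two sides at ωB97M-V/def2-TZVP//B3LYP-D3(BJ)/def2-SVP in the gas phase on the substituted carbon at nitrogen path, -115.9 kcal/mol, and that on the substituted carbon at carbon path, -116.1 kcal/mol, are about the same.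

One comparison remains, with the energies from the method that gave the geometries. Set its gap beside the one above for yourself: the barrier in electronic energy above the separated molecules at B3LYP-D3(BJ)/def2-SVP in the gas phase on the substituted carbon at carbon path, 1.9 kcal/mol, is higher than that on the substituted carbon at nitrogen path, 0.8 kcal/mol.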